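The structures as drawn are `CC(=O)[N-:2][N+:9](C)=[CH2:8].C/[CH:5]=[CH:4]\CC#N>>CC(=O)[N:2]1[N:9](C)[CH2:8][C@H:5](C)[C@@H:4]1CC#N`. An acetyl group sits on N2, which bears the formal negative charge; its neighbour N9 bears a methyl group and the formal positive charge, and it is doubly bonded to C8, a methylene end. Across the alkene, C5 bears a methyl group and C4 a methylene group that carries the cyano group. As drawn, from left to right, this step is a 1,3-dipolar cycloaddition of an azomethine imine to an alkene. More precisely, partner A is `[CH2:8]=[N+:9](C)[N-:2]C(C)=O`, which bears N2, C8 and N9, and partner B is `C/[CH:5]=[CH:4]\CC#N`, which bears C4 and C5. Two bonds form, C8-C5 and N2-C4, and a five-membered ring closes. C8-N9 drops to a single bond, and C5-C4 drops to a single bond.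

How long are the new bonds at the transition state, and how far has each come? The optimised structure, endo with methyl as the reference group, has lengths of 2.14 Å for C8-C5 and 2.29 Å for N2-C4 at the transition state. The path ends with C8-C5 at 1.55 Å at the product end of the path and N2-C4 at 1.47 Å. Charges are IAO charges and bond orders are Wiberg bond orders in the IAO basis, at B3LYP-D3(BJ)/def2-SVP. The new bonds stand at a C8-C5 bond order of 0.40 at the transition state and an N2-C4 bond order of 0.29, while the two drawn double bonds show a C8-N9 bond order of 1.38 and a C5-C4 bond order of 1.50. On average the two forming bonds stand at 35% of their change in bond order. This is an early transition state, and the path runs in one stage.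

Does charge pass between the partners on the way there? The calculation has a net charge of 0.00 e on partner A at the transition state and a net charge of 0.00 e on partner B at the transition state. Within partner A, N2 carries -0.42 e on N2 at the reactant end of the path and -0.31 e on N2 at the transition state.

How high is the climb? What follows is electronic energy at ωB97M-V/def2-TZVP on geometries from B3LYP-D3(BJ)/def2-SVP in the gas phase, with each barrier counted from the separated molecules, wherever nothing else is named. The transition state lies at a 13.9 kcal/mol barrier in electronic energy above the separated molecules at ωB97M-V/def2-TZVP//B3LYP-D3(BJ)/def2-SVP in the gas phase. What does it cost to bend each partner into shape, and what do the bent partners return through their interaction? The 14.8 kcal/mol of electronic energy to distort partner A, the 11.6 kcal/mol of electronic energy to distort partner B and the electronic interaction energy of -19.8 kcal/mol between them add up to the barrier of 6.6 kcal/mol in electronic energy above the separated molecules at B3LYP-D3(BJ)/def2-SVP in the gas phase. The step ends with a reaction energy of -45.4 kcal/mol in electronic energy between the separate, relaxed molecules of the two sides at ωB97M-V/def2-TZVP//B3LYP-D3(BJ)/def2-SVP in the gas phase.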